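`O[C:12](NCC[CH3:6])=[O:7]>>O[C:12]1([OH:7])NCC[CH2:6]1` is the first reaction, and `C=[C:8](N[C:10](N)=[C:9](C)C)[NH2:2]>>C=[C:8]1N[C:10]1(N)[C:9](C)(C)[NH2:2]` is the second. Between the ring closure of the carbamic acid with its hydrogen shift and the ring closure of the open-chain triamine with its amino shift, which has the higher barrier in electronic energy, which in free energy, and what happens to the gap from the one to the other?

Names prove nothing, so start with the atoms and check each claim against the drawings. Take the first reaction. Its reactant is a carbamic acid: the carbonyl carbon C12 carries a hydroxyl group, the double-bonded oxygen O7 and a nitrogen, and that nitrogen carries a propyl chain whose methyl end is C6. The other hydrogens sit along the chain, on the nitrogen and on the hydroxyl oxygen. Now look across the arrow. C6 is drawn as a ring methylene carbon, and C12 is drawn with two hydroxyl groups. Two bonds form: C12-C6 joins the chain end to the carbonyl carbon, and O7-H6 places on O7 the hydrogen that C6 has given up. One bond breaks, C6-H6. C12-O7 drops to a single bond. What stands at the end that was absent at the start? A ring of five atoms, counted off the drawing as C12, the nitrogen, two methylene carbons and C6, and a ring carbon bearing two hydroxyl groups where the acid group was. C12, O7, H6 and C6 make up the ring of four atoms at the transition state.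

The second reaction gets the same scrutiny. Its reactant is an open chain with a central nitrogen that bears one hydrogen and joins two alkene carbons, C8 and C10. C8 carries a terminal methylene group and the amino nitrogen N2. C10 carries another amino group and is double-bonded to C9, which bears two methyl groups. The hydrogens sit on those methyl groups, on the terminal methylene and on the three nitrogens, and every one of them stays on its atom across the arrow. The amino group N2 does not stay: the product has it on C9. Two bonds form: C10-C8 closes a ring, and C9-N2 gives the amino group its new carbon. One bond breaks, C8-N2. C10-C9 drops to a single bond. New at the end is a ring of three atoms, made of C8, C10 and the central nitrogen, with the terminal methylene group still double-bonded to C8. C8, N2, C9 and C10 make up the ring of four atoms at the transition state.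

Lay the two drawings side by side and test what they share. Each closes a ring between two atoms that start unbonded, each shifts something from one atom to another, and each turns a drawn double bond into a single bond. In each, the atom tally is unchanged across the arrow. The differences are just as easy to read, and there are several. The atom that shifts in the first reaction is a hydrogen, while the second reaction shifts a whole amino group. The new ring has five atoms in the first reaction and three in the second. The first product has no double bond left, and the second product still has one. The first reactant bears two oxygens and a nitrogen, and the second bears three nitrogens and no oxygen. A check of the labels at the changing bonds settles the pairing: one or more of the bonds that form or break in the first reaction end at a hydrogen atom, in the second reaction none does; both start from one molecule and end as one; the two are paired because their electronic barriers lie within 5.0 kcal/mol, their heavy atoms within three, they share no molecule and are not of one class.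

Each barrier is counted from the minimum at the reactant end of the path; all stand at ωB97M-V/def2-TZVP on geometries from B3LYP-D3(BJ)/def2-SVP in the gas phase. Temperature 298.15 K; zero-point and thermal terms from a frequency calculation at B3LYP-D3(BJ)/def2-SVP. For the first reaction, in kcal/mol: 84.6 in electronic energy, 81.0 with zero-point energy, 80.3 as an enthalpy, 82.5 as a free energy (harmonic, 1 atm), 81.9 as a free energy (low modes after Grimme, 1 M). The second reaction's barrier in kcal/mol: electronic energy 85.8; with zero-point energy 83.9; enthalpy 83.2; free energy (harmonic, 1 atm) 85.1; free energy (low modes after Grimme, 1 M) 84.7. A move of the standard state from 1 atm to 1 M changes neither free-energy barrier: one species goes in and one saddle point comes out in each reaction. What is left of the last step once the standard state is set aside, about -0.6 in the first reaction and about -0.3 kcal/mol in the second, is the low modes' treatment after Grimme.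

In electronic energy the second reaction's barrier is the higher by 1.2 kcal/mol, in free energy (low modes after Grimme, 1 M) by 2.8 kcal/mol: the gap has grown by 1.6 kcal/mol. Zero-point energy gives -1.7, the step to enthalpy 0.0, the step to free energy +0.3 and the last step -0.2 kcal/mol to the first reaction's barrier less the second's; a plus raises the first reaction's barrier against the second's. Of the four steps zero-point energy moves the gap most; that step leads in 74 of every 100 pairs of this kind (a hydrogen at the changing bonds in one reaction alone; both from one molecule to one) chosen as this one is, computed alike, in which one step leads at all. Adding zero-point energy moves the first reaction's barrier by -3.6 and the second reaction's by -1.9 kcal/mol: the first reaction's step is the lower.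

The C6-H6 bond sits at the methyl end of the propyl chain of the carbamic acid. Counted off the drawings, the first reaction has nine bonds to hydrogen at its start and the second thirteen. Above 2,500 cm-1 the first reaction has nine modes in the reactant and eight at the saddle point, the second thirteen and thirteen; in both the first count equals the number of bonds to hydrogen atoms; in the first reaction one bond to hydrogen breaks, C6-H6, and one such mode is missing at the saddle point; in the second reaction none breaks and none is missing. Of the two zero-point steps the modes above 2,500 cm-1 give -4.6 in the first reaction and -0.8 kcal/mol in the second, the lower in the first reaction; all other modes together give +1.0 in the first and -1.1 kcal/mol in the second. In this pair, as in 79 of 100 of its kind, the lower zero-point step is that of the reaction with a hydrogen among the atoms whose bonds form or break; here every pair of the kind is counted, whichever step leads, and only the two zero-point steps are compared. Stretches of bonds to hydrogen make up the modes above 2,500 cm-1; the first reaction's saddle point has one such stretch fewer than the reactant, that of the bond to hydrogen that breaks, and that stretch's zero-point energy comes off the barrier; all other modes together close again 2.1 kcal/mol of the gap of 3.8 kcal/mol that the modes above 2,500 cm-1 put between the two zero-point steps.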